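`c1cc([C@@H:2]([O:8][CH:1]=[CH2:4])[CH:3]=[CH2:5])co1`

C4-C5 forms between the two terminal methylene carbons of the reactant, and O8-C2 breaks at the ether oxygen. In the same step, C1-O8 rises to a double bond, C2-C3 rises to a double bond, C4-C1 drops to a single bond, and C3-C5 drops to a single bond.

The reactant, `[CH2:4]=[CH:1][O:8][C@@H:2]([CH:3]=[CH2:5])c1ccoc1`, is an ether. On one side, O8 carries a vinyl group made of C1 and C4, with C1 bonded to the oxygen and C4 as the methylene end. On the other side, O8 is bonded to C2, a methine carbon and the one stereogenic centre of the molecule. C2 carries four different substituents: O8, one hydrogen, a second vinyl group made of C3 and C5, and a furan ring. The furan is attached through a ring carbon that has no bond to the ring oxygen, and none of its ring bonds is among those that change. Read along the chain, C4, C1, O8, C2, C3 and C5 are linked in a row, with a carbon-carbon double bond at each end. In the transition state, these reacting atoms form a ring of six atoms, and its shape is a boat.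

The product, `[O:8]=[CH:1][CH2:4][CH2:5]/[CH:3]=[CH:2]/c1ccoc1`, is an open-chain aldehyde and an isomer of the reactant. C1 is the aldehyde carbon, with O8 as its oxygen, and it keeps its one hydrogen. C4 and C5 are the two methylene groups of the chain. C2 and C3 are the alkene carbons, and the double bond is drawn trans. The furan ring stays on C2, which also keeps its hydrogen. C2 is a stereocentre in the reactant and an alkene carbon in the product. Counted from the furan ring, the chain runs C2, C3, C5, C4, C1 and ends at O8.

For this reaction's class there is a card, counted over 42 reactions that we computed ourselves; as drawn, each is a Claisen-type [3,3]-sigmatropic rearrangement of an allyl vinyl or allyl aryl ether, sulfide or amine, and each has a path that joins its two ends; all of them are computed here along the path that passes through a boat-shaped saddle point and forms the new stereogenic double bond in the (E) form, and start from a 4-substituted allyl vinyl ether. Energies are electronic energies at ωB97M-V/def2-TZVP//B3LYP-D3(BJ)/def2-SVP in the gas phase; a barrier counts from the minimum at the reactant end of the path. The card's barriers have a median of 34.6 kcal/mol; eight of ten lie between 32.3 kcal/mol and 36.5 kcal/mol. How far such an estimate carries, the members show: left out in turn and given the median of the others, they are missed by 1.3 kcal/mol on the mean; for 76% of them the estimate lies within two kcal/mol. For this reaction the estimate, the median of the other members, is 34.6 kcal/mol. Computed for this reaction itself, the barrier is 32.8 kcal/mol. Against the card's middle eight tenths this barrier lies inside the span. The estimate is 1.8 kcal/mol too high; this miss is about as large as the card's mean error, 1.3 kcal/mol. At the saddle point, C4-C5 measures 2.45 Å to 2.62 Å in eight of ten of the card's reactions, 2.55 Å by the card's estimate and 2.61 Å in the calculation; O8-C2 measures 2.00 Å to 2.08 Å in eight of ten of the card's reactions, 2.02 Å by the card's estimate and 2.03 Å in the calculation. By how far its bonds have changed, this is a central transition state.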